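Notes for later, starting at the reactant end, where every bond is still as drawn. The step as it stands on the page is `COC(=O)[N-:6][N+:5](C)=[CH2:7].COC(=O)O[CH:1]=[CH2:9]>>COC(=O)O[C@H:1]1[CH2:7][N:5](C)[N:6](C(=O)OC)[CH2:9]1`. The step drawn here, read from left to right, is a 1,3-dipolar cycloaddition of an azomethine imine to an alkene.

Left side, one partner at a time. In `COC(=O)[N-:6][N+:5](C)=[CH2:7]` the chain runs from the methoxycarbonyl group on N6 to N5 and on to C7. N6 carries the formal minus charge and N5 the formal plus charge. N5 also holds a methyl group and is double-bonded to the methylene carbon C7. In `COC(=O)O[CH:1]=[CH2:9]` the double bond runs between C1 and C9. C1 carries one hydrogen and the methoxycarbonyloxy group, attached through its oxygen, and C9 is the bare methylene end.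

Right side: `COC(=O)O[C@H:1]1[CH2:7][N:5](C)[N:6](C(=O)OC)[CH2:9]1` has a five-membered ring of three carbons and two nitrogens, and the formal charges are gone. Every atom on the left reappears on the right, and nothing leaves. Reading round the ring from C1 gives C7, N5, N6, C9 and back to C1.

Two bonds form: C7-C1 and N6-C9. C7 bonds to the carbon bearing the methoxycarbonyloxy group, and N6 bonds to the methylene end of the alkene. C7-N5 drops to a single bond, and C1-C9 drops to a single bond. The methyl group stays on N5, the methoxycarbonyl group on N6 and the methoxycarbonyloxy group on C1.

Two conventions for everything below. Unless something else is named, an energy here is an electronic energy at B3LYP-D3(BJ)/def2-SVP in the gas phase and a barrier is counted from the complex of the two partners. By bond order is meant the Wiberg bond order in the IAO basis.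

How far apart do C7 and C1 stand on the climb, and N6 and C9? 27% into the stretch of the path in which the bonds change, the electronic energy at B3LYP-D3(BJ)/def2-SVP in the gas phase stands at 6.6 kcal/mol above the complex of the two partners; C7-C1 is 2.48 Å long (bond order 0.16), N6-C9 is 2.36 Å long (0.16).

Where does the transition state lie? The transition state comes at 44% of the stretch of the path in which the bonds change. It has the endo shape, with the methoxycarbonyloxy group as the reference group.

How high does it stand? The calculation finds an 8.8 kcal/mol barrier at B3LYP-D3(BJ)/def2-SVP in the gas phase, in electronic energy, above the complex of the two partners. Beside it stands a 12.3 kcal/mol barrier at ωB97M-V/def2-TZVP//B3LYP-D3(BJ)/def2-SVP in the gas phase, in electronic energy, above the complex of the two partners.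

Does this transition state count as early or late? Early or late is judged here by the bond orders: on average the two forming bonds have come 32% of their way at the transition state (early under 40%, late over 60%), which makes it early; the place on the way, in per cent of the stretch, is a second measure. The path has a single stage.

Now back to C7 and C1, and to N6 and C9. 97% into the stretch of the path in which the bonds change, the electronic energy at B3LYP-D3(BJ)/def2-SVP in the gas phase stands at 28.5 kcal/mol below the complex of the two partners; C7-C1 is 1.59 Å long (bond order 0.94), N6-C9 is 1.66 Å long (0.88). The path goes on beyond the point at 97% of that stretch: the energy there is still 13.5 kcal/mol above the minimum at the product end of the path. In the calculation the step has a -42.0 kcal/mol reaction energy at B3LYP-D3(BJ)/def2-SVP in the gas phase, in electronic energy, between the minima at the two ends of the path.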